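In the step `C1[C@H]2C[C@@H:5]1[CH2:2][O:9]2>>C1C([O+:9]=[CH-:2])C[CH2:5]1`, which bonds change between the named atoms, and what barrier does the step have?

C2 is a methylene carbon that bears H2 and a second hydrogen and stands between O9 and C5. C5 is a ring carbon with one hydrogen, and two ring methylene groups flank it. O9 is an ether oxygen, and its other bond goes to an unlabelled ring carbon that also bears one hydrogen. Its class: steps of two public data sets, computed anew, in which bonds between the same elements form, break and change their order in the same pattern.

The reactant is a neutral bicyclic ether: a four-membered carbon ring whose two opposite ring carbons are bridged by a link of one oxygen and one methylene carbon. Two bonds break in this step, C2-H2 and C5-C2, and both lie at C2. One bond forms, C5-H2. Of the two hydrogens on C2, H2 is the one that shifts to C5, and the other stays on C2. O9-C2 rises to a double bond. The bond from O9 to the unlabelled ring carbon is outside the list of bonds that change. At the saddle point C5, C2 and H2 form a three-membered ring, and O9-C2 lies outside it.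

The product is a four-membered carbon ring with a single substituent. New in it are a methylene group at C5, which now holds the former H2, and a double bond from O9 to C2, with a formal positive charge on O9 and a formal negative charge on C2, which bears one hydrogen.

Gas phase, electronic energies, barriers from the minimum at the reactant end of the path; the geometries come from B3LYP-D3(BJ)/def2-SVP. -0.5 kcal/mol: by so much this step's barrier moves from B3LYP/def2-SVP, 89.1 kcal/mol, to B3LYP-D3(BJ)/def2-SVP, 88.6 kcal/mol. Among the 223 steps of its class computed alike the median move is -0.3 kcal/mol; between -0.6 kcal/mol and +0.2 kcal/mol lie eight of ten: this step lies inside that span. The class's median move, -0.3 kcal/mol, is small: what counts on a next step of this class computed alike is the allowance: the barrier at B3LYP/def2-SVP with the median added came within 0.5 kcal/mol of the barrier at B3LYP-D3(BJ)/def2-SVP in eight of ten or more of these steps. This step's own sum, 88.8 kcal/mol, misses its barrier at B3LYP-D3(BJ)/def2-SVP by 0.2 kcal/mol: within the allowance; taken as it is, the barrier at B3LYP/def2-SVP misses that at B3LYP-D3(BJ)/def2-SVP by 0.5 kcal/mol; this step is itself among the 223 steps counted.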